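The case begins at the reactant end of the path, before any bond has started to change, with the step as drawn: `COC(=O)CN1[CH2:3][CH:9]=[CH:2][CH2:7]1>>COC(=O)Cn1[cH:3][cH:9][cH:2][cH:7]1.[H][H]`. The step drawn here, read from left to right, is a loss of dihydrogen from a five-membered ring (a 1,4-elimination across the ring).

The reactant, `COC(=O)CN1[CH2:3][CH:9]=[CH:2][CH2:7]1`, is a dihydropyrrole: a five-membered ring of one nitrogen and four carbons, in which the carbons run C3, C9, C2, C7 from one side of the nitrogen round to the other. C3 and C7 are the two ring carbons bonded to nitrogen, and each is a methylene carbon: C3 carries H3 and one unnamed hydrogen, and C7 carries H7 and one unnamed hydrogen. Between them lie C9 and C2, joined by the one double bond of the ring, each bearing a single hydrogen. The reacting carbons C3 and C7 bear no group other than hydrogen. Their common neighbour is the ring nitrogen, and that nitrogen carries the one substituent of the molecule, a methylene group joined to the carbonyl carbon of a methyl ester. As drawn, C3 and C7 have the same connectivity, and so do C9 and C2.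

The products are `COC(=O)Cn1[cH:3][cH:9][cH:2][cH:7]1`, the pyrrole with the same side chain on its nitrogen, and `[H][H]`, dihydrogen. Two bonds break in this step, H3-C3 and C7-H7, and one forms, H3-H7. The two named hydrogens are thereby joined to each other and leave the ring as one molecule. The remaining changes lie within the carbon frame of the ring. Written with alternating bonds, the product ring has double bonds at C3-C9 and C2-C7 and a single bond at C9-C2. Thus C3-C9 rises to a double bond, C2-C7 rises to a double bond, and C9-C2 drops to a single bond. C3 and C7 each keep their unnamed hydrogen and their bond to nitrogen, and no bond of the ester side chain stands among the changes.

How far have the forming and breaking bonds come at the saddle point, and where does that place this step among its like?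

Energies are electronic, at B3LYP-D3(BJ)/def2-SVP in the gas phase, counted from the minimum at the reactant end of the path; how far a bond has come means the share made of its change in Wiberg bond order between the path's two ends. The barrier comes to 47.9 kcal/mol, the reaction energy to +3.6 kcal/mol. The saddle point has H3-H7 at 1.12 Å (bond order 0.39), H3-C3 at 1.49 Å (bond order 0.49) and C7-H7 at 1.49 Å (bond order 0.49). At the saddle point the three forming and breaking bonds have come 44% of their way on the mean; its class, 128 steps computed alike, has a median of 47%, with eight of ten from 45% to 55%: this step lies at the lower edge of that span, within a point of its end. Halved at the median of their reaction energies, +10.1 kcal/mol, these steps show a median of 45% at the saddle points of the less uphill half and of 48% in the other half: in this class the bonds have come less far at the saddle points of the less uphill steps; this step is of the less uphill half. Three classes computed alike, in the order of their median reaction energies, each with that median and with the median of how far the bonds have come at its saddle points: 65 steps of the kind a loss of carbon dioxide from a dioxazolone to an isocyanate (the Lossen type): -46.0 kcal/mol, 45%; 120 steps of the kind a propargyl Claisen-type [3,3]-sigmatropic rearrangement to an allene: -24.9 kcal/mol, 38%; this step's own class, 128 steps: +10.1 kcal/mol, 47%. Within 8 points of the median of this step's class: there lie eight of ten or more of its steps, and so much a next step of the class has to allow for; less far the less uphill that next step is.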